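Look at the two molecules before anything else. The first is formic acid, `O[CH:9]=[O:7]`: its carbon C9 carries a hydrogen and a hydroxyl group and is doubly bonded to O7. The second is acetamide, `C[C:3](N)=[O:6]`: its carbon C3 carries a methyl group and an amino group and is doubly bonded to O6. The product is `C[C:3]1(N)[O:7][CH:9](O)[O:6]1`, a ring of four atoms in which carbon and oxygen alternate.

Which bonds must change? C3-O7 forms and O6-C9 forms. Each carbonyl double bond, C3-O6 and C9-O7, drops to a single bond. Nothing else in the drawing moves, and the reacting atoms make a ring of four atoms at the transition state.

What would you guess from the drawings alone? The forecaster reasoned that closing two double bonds face to face into so small a ring should be electronically disfavoured. It reasoned that the product should lie above the partners, so the transition state was expected to be late. The forecaster held that O6 should be the best nucleophile present, because the nitrogen lone pair was thought to push density onto it. It reasoned that C9 should be the best electrophile, since C9 has no amino group. O6 was therefore expected to reach C9 ahead of any closure between O7 and C3. The forecaster pictured charge separation building up, and it expected the path to run in two stages through a single transition state. For the height, the forecaster argued that the disfavoured closure should raise the barrier, while the polar route should ease it somewhat.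

Now walk the path. Two conventions come in here: the level is B3LYP-D3(BJ)/def2-SVP in the gas phase and the energies are given in electronic energy, unless something else is named; a barrier is counted from the complex of the two partners. Also, the bond orders are of Wiberg's kind, in the IAO basis.

Where do the four atoms stand at a point toward the reactant end? The calculation gives that at 25% of the stretch of the path in which the bonds change the electronic energy at B3LYP-D3(BJ)/def2-SVP in the gas phase is 35.1 kcal/mol above the complex of the two partners, with C3-O7 at 2.16 Å (bond order 0.05), O6-C9 at 1.88 Å (0.21).

Keep your eye on the same two distances and go on to the top of the profile. There the calculation gives that at 53% of that stretch the energy is 48.2 kcal/mol, with C3-O7 at 1.95 Å (bond order 0.29), O6-C9 at 1.66 Å (0.56). Where is that on the way? The transition state comes at 53% of the stretch of the path in which the bonds change. On the position, then: the blind forecast that the transition state would be late does not hold: judged by how far the bond changes have come, the transition state is central.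

Do the two new bonds come one by one? For the newly made carbon-oxygen bonds the calculation gives that O6-C9 is half changed at 47% of the stretch of the path in which the bonds change, and that C3-O7 is half changed at 63% of that stretch. On the sequence: the blind forecast that O6-C9 would change before C3-O7 along the path has the numbers leaning in its favour: they put O6-C9 ahead, though not by enough on every measure for a firm call. On the form of the path: the forecast that the path would run in two stages does not hold: the path runs in one stage.

How high is the top? The calculation gives a 48.2 kcal/mol barrier in electronic energy above the complex of the two partners at B3LYP-D3(BJ)/def2-SVP in the gas phase. On the same geometries the calculation gives a 45.4 kcal/mol barrier in electronic energy above the complex of the two partners at ωB97M-V/def2-TZVP//B3LYP-D3(BJ)/def2-SVP in the gas phase. As for the height, the blind forecast of 45.0 kcal/mol for the barrier in electronic energy above the complex of the two partners at B3LYP-D3(BJ)/def2-SVP in the gas phase came out 3.2 kcal/mol too low.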